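The propanoyl member is `CCC(=O)c1cccc[c:6]1[O:9]/[C:2](C)=[N:7]/C>>CCC(=O)c1cccc[c:6]1[N:7](C)[C:2](C)=[O:9]`, and the trifluoroacetyl member is `C/[N:7]=[C:2](\C)[O:9][c:6]1ccccc1C(=O)C(F)(F)F>>C[N:7]([C:2](C)=[O:9])[c:6]1ccccc1C(=O)C(F)(F)F`. Taken from left to right as drawn, the one reaction is a Chapman rearrangement and so is the other.

The single change between the two members is one group on the ketone carbon: an ethyl group in the propanoyl member, a trifluoromethyl group in the trifluoroacetyl member. On the left-hand side of each reaction stands an aryl imidate: ring carbon C6 carries O9, O9 is bonded to C2, C2 bears a methyl group and a double bond to N7, and N7 bears a second methyl group. On the right-hand side stands an amide: N7 is bonded to ring carbon C6 and to C2, and O9 is the carbonyl oxygen on C2. The bond changes are the same for both members. C6-N7 is a new bond on the right-hand side, and C6-O9 is gone. C2-N7 drops to a single bond, and O9-C2 rises to a double bond. The ketone stands on the ring carbon next to C6, on both sides of each reaction. The changed group lies further off: it stands on the ketone carbon, next to none of the atoms C6, N7, C2 and O9.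

The structures of reactants and products were optimised once, in the gas phase, and both media use them; for both members the reaction energy is taken between the reactant and the product, each at its lowest located minimum, right-hand side less left-hand side; two reaction energies within 1.0 kcal/mol of each other are too close to call; otherwise the more negative one is named as the lower; the four reaction energies are electronic energies, computed at B3LYP-D3(BJ)/def2-SVP. For the reaction energy in the gas phase the calculation returns -19.5 kcal/mol for the propanoyl member and -18.1 kcal/mol for the trifluoroacetyl member: the propanoyl member is lower in reaction energy by 1.4 kcal/mol. The reaction energies in a conductor-like polarizable continuum model of toluene are -20.2 kcal/mol (the propanoyl member) and -19.8 kcal/mol (the trifluoroacetyl member); neither is named as the lower, since 0.4 kcal/mol is too close to call. On paper, the trifluoroacetyl member's reaction forwards and the propanoyl member's backwards add up to an exchange, whose energy is the trifluoroacetyl member's reaction energy less the propanoyl member's. From the gas phase to the conductor-like model of toluene, -0.7 kcal/mol is the shift of the propanoyl member's reaction energy and -1.7 kcal/mol that of the trifluoroacetyl member's: the difference goes from +1.4 kcal/mol to +0.4 kcal/mol, a change of 1.0 kcal/mol. For 178 pairs from 132 reactions of the class, the median shift of a reaction energy is 0.7 kcal/mol in size, the median change of a difference 0.2 kcal/mol; eight in ten differences change by 0.5 kcal/mol or less; for the 67 pairs that can be ranked in the gas phase, the ranking in the conductor-like model of toluene is the same in 53, reversed in none and too close to call in 14; this pair is part of that count. Given a further pair from this class, estimate the difference in the conductor-like model of toluene by the one in the gas phase; eight times out of ten the two lie within 0.5 kcal/mol; the lower member stays the lower in 53 of 67 pairs that can be ranked; one reaction energy alone shifts by 0.7 kcal/mol in the median, at least double the 0.2 kcal/mol of a difference; the counts compare one setting with the other and give no verdict on the continuum model. This pair: a change of 1.0 kcal/mol in the difference, outside the 0.5 kcal/mol that covers eight pairs in ten; in the gas phase the lower reaction energy belongs to the propanoyl member; in the conductor-like model of toluene the call is too close.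

How often such an estimate holds was counted on some computed cases of the class; for further cases it may hold less often.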